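`C1CC([CH2:10]/[CH:4]=[CH:5]\[CH:1]=[CH:7]/[CH:3]=[CH2:6])C1>>C1CC(/[CH:10]=[CH:4]/[CH:5]=[CH:1]\[CH:7]=[CH:3]/[CH3:6])C1`

`N#Cc1cccc([CH2:10]/[CH:4]=[CH:5]\[CH:1]=[CH:7]/[CH:3]=[CH2:6])c1>>N#Cc1cccc(/[CH:10]=[CH:4]/[CH:5]=[CH:1]\[CH:7]=[CH:3]/[CH3:6])c1`

Read from left to right, both reactions drawn here are of one class: each is a [1,7]-sigmatropic hydrogen shift.

The cyclobutyl member and the 3-cyanophenyl member share one seven-carbon chain, read from end to end as C10, C4, C5, C1, C7, C3, C6. Each starting molecule is an open-chain triene, with double bonds drawn at C4-C5, C1-C7 and C3-C6. C6 is the bare methylene end of the chain. C10, at the other end, is a saturated carbon carrying two hydrogens, and one of them is H10. In both reactions H10-C6 forms and H10-C10 breaks, which carries that hydrogen from one end of the chain to the other. The double bonds change places in the same step. C10-C4 rises to a double bond, C5-C1 rises to a double bond and C7-C3 rises to a double bond. C4-C5 drops to a single bond, C1-C7 drops to a single bond and C3-C6 drops to a single bond.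

The one thing changed is the group on C10. In the cyclobutyl member it is a four-membered carbon ring, joined to C10 through one ring carbon. In the 3-cyanophenyl member it is a benzene ring joined to C10, with a cyano group meta to that link. In both, the group sits directly on the atom that loses its bond to H10. Each product is again an open-chain triene: C6 ends as a methyl group, and C10 is a doubly bonded carbon that still carries its cyclobutyl or 3-cyanophenyl group.

Either member's barrier starts from the reactant at its lowest located minimum; the geometries come from B3LYP-D3(BJ)/def2-SVP for both kinds of energy, the harmonic frequencies from the same level; the barriers are told at B3LYP-D3(BJ)/def2-SVP, in the gas phase, all of them; which barrier is the lower is said only for gaps over 1.0 kcal/mol; the free energies are for 298.15 K, each molecule taken as an ideal gas at 1 atm.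

The cyclobutyl member comes to a barrier of 20.7 kcal/mol in electronic energy, the 3-cyanophenyl member to one of 18.2 kcal/mol; the gap is 2.5 kcal/mol, and the lower barrier is the 3-cyanophenyl member's.

The cyclobutyl member's barrier stands at 19.9 kcal/mol and the 3-cyanophenyl member's at 18.0 kcal/mol in free energy; the gap is 1.9 kcal/mol, and the lower barrier is the 3-cyanophenyl member's.

The barriers move by -0.8 kcal/mol for the cyclobutyl member and by -0.2 kcal/mol for the 3-cyanophenyl member between electronic energy and free energy; taken as the 3-cyanophenyl member's barrier less the cyclobutyl member's, the gap is -2.5 kcal/mol in electronic energy and -1.9 kcal/mol in free energy, a move of 0.6 kcal/mol.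

Taking the counted pairs of the class together, 164 pairs of 66 reactions, a single barrier moves by a median of 0.7 kcal/mol, the gap of a pair by a median of 0.3 kcal/mol, signs left aside; eight of ten gaps keep within 0.7 kcal/mol; of the 102 pairs whose gap is called in electronic energy, the order is kept in free energy by 79, turned round by none and too close to call for 23; this pair is one of those counted.

If a further pair of this class is in question, take the gap in electronic energy as the estimate of the gap in free energy, usually to within 0.7 kcal/mol; the barriers themselves move at least twice as far: 0.7 kcal/mol in the median against 0.3 kcal/mol; none of these numbers says how accurate the harmonic treatment is.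

The gap of this pair moves by 0.6 kcal/mol, which lies within the 0.7 kcal/mol of eight in ten; the pair's order holds: the 3-cyanophenyl member has the lower barrier in electronic energy and in free energy.

How often such an estimate holds was counted on some computed cases of the class; for further cases it may hold less often.

B3LYP-D3(BJ)/def2-SVP puts the electronic barriers too low: on the same geometries ωB97M-V/def2-TZVP gives 26.9 kcal/mol for the cyclobutyl member and 25.2 kcal/mol for the 3-cyanophenyl member.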